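`N1(CCCC(c2ccccc2)(c2ccccc2)C1=O)C[C:7](=[O:3])[N:5]1[CH2:2][CH2:9][CH:4]([CH:8](c2ccccc2)c2ccccc2)[CH2:6][CH2:1]1`

The part that moves is the six-membered ring C1-C6-C4-C9-C2-N5 of this molecule: `N1(CCCC(c2ccccc2)(c2ccccc2)C1=O)C[C:7](=[O:3])[N:5]1[CH2:2][CH2:9][CH:4]([CH:8](c2ccccc2)c2ccccc2)[CH2:6][CH2:1]1`. The step is a piperidine ring passing out of its chair. N5 is bonded to the carbonyl carbon C7, and C4 is bonded to C8, which carries two phenyl rings. Both geometries and energies were computed with OrbMol v2 (a neural network potential). Beyond C7, a methylene leads to the nitrogen of a lactam with two phenyl rings on one carbon. C8 on C4 is equatorial in the starting chair. The two minima are a chair and a twist-boat.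

The forecaster read N5 as an amide-type nitrogen, nearly flat under its carbonyl, and reasoned that the ring had lost one puckered corner, which eased the torsional cost of distortion and made eclipsing around N5 matter less than around a normal carbon. Strain between the carbonyl substituents and the methylenes C1 and C2 was judged about equal in both shapes, with no substituent on those carbons, and it was left to cancel. At the other end, the heavy group on C4 had to pass through near eclipsing about C6-C4 and C4-C9 on the way out of the chair, which was taken to add a little cost. The twist-boat was thought able to keep that group pointing outward without a serious clash, with C4 and N5 across the ring and N5 bearing a flat group, so only a minor penalty was allowed. The distant lactam and its phenyl rings were treated as spectators, apart from minor changes in dispersion contact. On those grounds the forecaster committed to a barrier a little under the value for plain cyclohexane and a twist-boat well above the chair.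

The potential imitates ωB97M-V/def2-TZVPD. In the chair the ring's puckering amplitude is 0.56 Å, at the transition state 0.62 Å, in the twist-boat 0.78 Å. The departure from flat about C7-N5 measures about 0° at the saddle. Gas-phase electronic energy is meant, counted from the starting minimum. The step climbs over a barrier of 5.5 kcal/mol. A single starting conformer lies behind the barrier. For the barrier the guess was 10.0 kcal/mol, 4.5 kcal/mol too high. The twist-boat faces a return barrier of 3.9 kcal/mol. Counted from the start, the final form is 1.6 kcal/mol higher. For end minus start the forecast came to 4.5 kcal/mol, 2.9 kcal/mol too high. The step stops before the other chair, which was left out.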